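`C[C:2](=[CH2:3])[C:8](c1ccccc1F)=[N+:1]=[N-:7]`

What has to be made and broken around C3-N7, C3-C2 and C2-C8 in `C[C:2](=[CH2:3])[C:8](c1ccccc1F)=[N+:1]=[N-:7]>>C[C:2]1=[C:8](c2ccccc2F)[N:1]=[N:7][CH2:3]1`? The step drawn here, read from left to right, is a 1,5-electrocyclisation of a vinyldiazo compound to a 3H-pyrazole. Start with the reactant, and with C8, the diazo carbon. It carries the two nitrogens in a row, N1 bonded to C8 and N7 at the end, with the formal positive charge on N1 and the formal negative charge on N7. What else sits on C8? A phenyl ring with a fluorine ortho to the point of attachment, and C2. C2 bears a methyl group and is double-bonded to C3, a methylene end. Read along the chain and you meet C3, C2, C8, N1, N7: five atoms, with C3 at one end and N7 at the other. Which bond is new? C3-N7 forms. C3-C2 and C8-N1 drop to single bonds, and C2-C8 rises to a double bond. What do you get? A neutral five-membered ring, in which C3 is a ring methylene bonded to N7 and C2, and the aryl-bearing C8 is double-bonded to the methyl-bearing C2. In this class one molecule passes through the saddle point; its barriers here are measured from the reactant at its lowest located minimum, at B3LYP-D3(BJ)/def2-SVP, gas phase, on that level's own geometries and harmonic frequencies. A barrier with zero-point energy is the electronic barrier plus the change in the energy that vibrations retain at absolute zero. For this step the calculation gives 23.4 kcal/mol in electronic energy and 22.5 kcal/mol with zero-point energy: its correction is -0.9 kcal/mol. -1.0 kcal/mol is the median correction over 74 of the class's steps, and -1.2 kcal/mol to -0.8 kcal/mol holds four in five of them; the step told here lies inside that range. Taking 1.0 kcal/mol off the electronic barrier of each of these steps gave the one with zero-point energy to within 0.2 kcal/mol in at least four cases in five: the margin to keep. Here: 23.4 kcal/mol less 1.0 kcal/mol leaves 22.4 kcal/mol, against 22.5 kcal/mol computed: 0.1 kcal/mol apart, inside the margin.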